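`C[c:9]1[n:2][cH:7][cH:1][o:8]1`

Two bonds carry the skeletal change: C9-C7 forms and C9-O8 breaks. The reactant `C[c:9]1[n:2][cH:7][cH:1][o:8]1` is a five-membered ring in which O8 links C9 and C1, N2 links C9 and C7, and C7 is joined to C1; a methyl group stands on C9. Once C9-O8 breaks, O8 remains attached to C1 alone, and C1-O8 rises to a double bond, the aldehyde group of the product. The new bond C9-C7 closes a three-membered ring of C9, N2 and C7 in `C[C:9]1=[N:2][C@@H:7]1[CH:1]=[O:8]`, with the aldehyde carbon C1 attached to C7 from outside that ring. In the drawn product C7-C1 drops to a single bond and N2-C7 is a single bond as well, while C9 keeps a double bond to N2. At the saddle point four of the five labelled atoms form a ring, and a bond that changes only in its computed order, not in the Kekulé form, lies outside it.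

The saddle point and the minima on both sides of it were optimised at B3LYP-D3(BJ)/def2-SVP in the gas phase; the other levels are single points on those geometries. How high is the barrier of this ring contraction? By how much does the number differ at each of the other levels? The convention comes first: barriers are counted from the minimum at the reactant end of the path; unless something else is named they are given in electronic energy, in the gas phase, at B3LYP-D3(BJ)/def2-SVP.

The shifts are taken in the order of the level names. For the first of the two single-point levels, in electronic energy in the gas phase, the change from B3LYP-D3(BJ)/def2-SVP to M06-2X/def2-TZVP//B3LYP-D3(BJ)/def2-SVP raises the barrier, counted from the minimum at the reactant end of the path, by 1.6 kcal/mol. For the second, in electronic energy in the gas phase, the change from B3LYP-D3(BJ)/def2-SVP to ωB97M-V/def2-TZVP//B3LYP-D3(BJ)/def2-SVP moves the barrier, counted from the minimum at the reactant end of the path, by 0.4 kcal/mol, which counts as about the same.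

The barriers themselves stand in the same order, beginning with the level of the geometries. For this ring contraction, the barrier in electronic energy above the minimum at the reactant end of the path in the gas phase, always with the saddle point and the minima on both sides as optimised at B3LYP-D3(BJ)/def2-SVP, comes to 80.9 kcal/mol at B3LYP-D3(BJ)/def2-SVP, 82.5 kcal/mol at M06-2X/def2-TZVP and 81.3 kcal/mol at ωB97M-V/def2-TZVP.

What does the product cost relative to the reactant? The optimised minima at the two ends give a reaction energy of 41.9 kcal/mol in electronic energy between the minima at the two ends of the path at B3LYP-D3(BJ)/def2-SVP in the gas phase. The first single-point level yields a reaction energy of 40.9 kcal/mol in electronic energy between the minima at the two ends of the path at M06-2X/def2-TZVP//B3LYP-D3(BJ)/def2-SVP in the gas phase. The remaining level returns a reaction energy of 41.0 kcal/mol in electronic energy between the minima at the two ends of the path at ωB97M-V/def2-TZVP//B3LYP-D3(BJ)/def2-SVP in the gas phase.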